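We start with the bonds, and we read them off the step as drawn: `C[C@@:4]1(C=O)[CH2:9][CH:6]=[N:2]1>>C/[C:4](C=O)=[N:2]\[CH:6]=[CH2:9]`. One bond has to break, and that is C9-C4. C9-C6 rises to a double bond. N2-C4 rises to a double bond as well. C6-N2 drops to a single bond. The reactant is drawn with a four-membered ring, and the product is drawn as an open chain. The two double bonds of the product, N2-C4 and C9-C6, are joined by the single bond C6-N2. C4 bears a methyl group and a carbonyl group on both sides of the arrow, and the drawing leaves the bonds of those two groups as they are. As drawn, from left to right, this step is a four-electron ring opening of a 1-azetine.

The saddle point and the minima on both sides are optimised at B3LYP-D3(BJ)/def2-SVP. In the transition state, the carbonyl group on C4 is s-trans to the forming N2-C4 double bond. Every other level that we bring to the board is a single point on those geometries. Three such levels stand before us, so we have three shifts to write down, each against the geometry's own level. What does each of them do to the barrier? How high is the barrier at each level? And what becomes of the reaction energy?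

One convention for the whole board: unless the sentence names something else, read every energy as electronic energy at B3LYP-D3(BJ)/def2-SVP in the gas phase and every barrier as measured from the reactant at its lowest located minimum.

We take the shifts one level at a time. With B3LYP-D3(BJ)/def2-SVP as the reference, B3LYP/6-31G(d)//B3LYP-D3(BJ)/def2-SVP moves the barrier, counted from the reactant at its lowest located minimum, by no more than 0.4 kcal/mol, in electronic energy in the gas phase: the two values count as about the same. On the next line of the board, with B3LYP-D3(BJ)/def2-SVP as the reference, ωB97X-D/def2-SVP//B3LYP-D3(BJ)/def2-SVP gives a barrier, counted from the reactant at its lowest located minimum, that is 6.2 kcal/mol higher, in electronic energy in the gas phase. The third line reads like the second in form: with B3LYP-D3(BJ)/def2-SVP as the reference, ωB97M-V/def2-TZVP//B3LYP-D3(BJ)/def2-SVP gives a barrier, counted from the reactant at its lowest located minimum, that is 5.0 kcal/mol higher, in electronic energy in the gas phase.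

Now we write the barriers themselves, in the same order of levels. We begin from the geometry's own level, where the calculation has a barrier of 34.3 kcal/mol in electronic energy above the reactant at its lowest located minimum at B3LYP-D3(BJ)/def2-SVP in the gas phase. Beneath it we put a barrier of 34.7 kcal/mol in electronic energy above the reactant at its lowest located minimum at B3LYP/6-31G(d)//B3LYP-D3(BJ)/def2-SVP in the gas phase. The next entry is a barrier of 40.5 kcal/mol in electronic energy above the reactant at its lowest located minimum at ωB97X-D/def2-SVP//B3LYP-D3(BJ)/def2-SVP in the gas phase. Closing this column, we have a barrier of 39.3 kcal/mol in electronic energy above the reactant at its lowest located minimum at ωB97M-V/def2-TZVP//B3LYP-D3(BJ)/def2-SVP in the gas phase.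

That leaves the other end of the path, the open chain, and we keep the same order of levels for it. We open this column with a -13.2 kcal/mol reaction energy in electronic energy between the reactant and the product, each at its lowest located minimum at B3LYP-D3(BJ)/def2-SVP in the gas phase. Beside it stands a -13.2 kcal/mol reaction energy in electronic energy between the reactant and the product, each at its lowest located minimum at B3LYP/6-31G(d)//B3LYP-D3(BJ)/def2-SVP in the gas phase. The third entry is a -6.7 kcal/mol reaction energy in electronic energy between the reactant and the product, each at its lowest located minimum at ωB97X-D/def2-SVP//B3LYP-D3(BJ)/def2-SVP in the gas phase. The column closes with a -6.7 kcal/mol reaction energy in electronic energy between the reactant and the product, each at its lowest located minimum at ωB97M-V/def2-TZVP//B3LYP-D3(BJ)/def2-SVP in the gas phase.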